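`Fc1c(F)c(F)c([C@@:4]23[CH:1]=[CH:3][C@@H:8]([CH:2]=[CH:10]2)[CH2:9][CH2:6]3)c(F)c1F>>Fc1c(F)c(F)c(-[c:4]2[cH:1][cH:3][cH:8][cH:2][cH:10]2)c(F)c1F.[CH2:9]=[CH2:6]`

`c1coc([C@@:4]23[CH:1]=[CH:3][C@@H:8]([CH:2]=[CH:10]2)[CH2:9][CH2:6]3)c1>>c1coc(-[c:4]2[cH:1][cH:3][cH:8][cH:2][cH:10]2)c1.[CH2:9]=[CH2:6]`

The two reactions drawn here belong to one class: read from left to right, each is a retro-Diels-Alder loss of an alkene from a bicyclooctadiene to an arene.

What stays the same in both reactions is the cage and the bonds that break. Each starting molecule is a bicyclooctadiene with eight carbons in its cage, and C4 and C8 are the two bridgeheads. Three two-carbon bridges join them: C1 and C3 with a double bond between them, C10 and C2 with a second double bond, and C6 and C9 as two saturated methylene groups. Two bonds break, C4-C6 and C8-C9, and the drawing shows no bond forming between separate atoms. C6 and C9 leave as ethene, and C9-C6 rises to a double bond. The carbons left behind, C4, C1, C3, C8, C2 and C10, make up a benzene ring.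

The one group that changes sits on C4, a bridgehead and an atom with a bond that breaks. In the pentafluorophenyl member it is a benzene ring with fluorine on all five free positions, joined to C4 through its remaining carbon. In the 2-furyl member it is a furan ring, joined to C4 through the carbon next to the ring oxygen. The group stays on C4, with its own bonds drawn unchanged. Beside ethene, the pentafluorophenyl member gives a benzene ring bearing the pentafluorophenyl group, and the 2-furyl member gives a benzene ring bearing the 2-furyl group.

Both kinds of energy rest on the geometries computed at B3LYP-D3(BJ)/def2-SVP, and the harmonic frequencies are computed there too; both members' barriers are counted from the reactant at its lowest located minimum; the numbers compared are barriers at B3LYP-D3(BJ)/def2-SVP in the gas phase; a gap is called only where it is larger than 1.0 kcal/mol; a free energy here means 298.15 K and an ideal gas at 1 atm for every molecule.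

In electronic energy the barrier is 26.2 kcal/mol for the pentafluorophenyl member and 24.7 kcal/mol for the 2-furyl member: the 2-furyl member has the lower barrier, by 1.5 kcal/mol.

The barriers in free energy are 23.5 kcal/mol for the pentafluorophenyl member and 22.0 kcal/mol for the 2-furyl member: the two lie 1.5 kcal/mol apart, and the 2-furyl member has the lower barrier.

Going from electronic energy to free energy, the barrier of the pentafluorophenyl member moves by -2.7 kcal/mol, that of the 2-furyl member by -2.7 kcal/mol; the gap, the 2-furyl member's barrier less the pentafluorophenyl member's, stays at -1.5 kcal/mol: unchanged to the tenth.

With 130 pairs of 110 reactions of this class counted, a gap moves by 0.2 kcal/mol in the median where a barrier moves by 2.9 kcal/mol (sizes alone), and by 0.6 kcal/mol or less in eight pairs of ten; 61 of the pairs have a gap that is called in electronic energy: in free energy the order is kept in 60 of these, turned round in none and too close to call in 1; this pair is one of those counted.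

Should a further pair of this class come up, the gap in electronic energy stands for the gap in free energy, give or take 0.6 kcal/mol in eight cases of ten; a single barrier is another matter: its median move, 2.9 kcal/mol, is at least twice the gap's, 0.2 kcal/mol; how true the harmonic treatment is lies outside these numbers.

Worked on this pair: a move of 0.0 kcal/mol, within the allowance of 0.6 kcal/mol; and the order stands: the lower barrier is the 2-furyl member's in electronic energy and in free energy.

How often such an estimate holds was counted on some computed cases of the class; for further cases it may hold less often.

On the same geometries the more reliable ωB97M-V/def2-TZVP gives electronic barriers of 34.0 kcal/mol for the pentafluorophenyl member and 32.6 kcal/mol for the 2-furyl member.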